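Which bonds have to be made and broken in `Cc1ccc(C(C)(C)[S@H+:2][SiH2-:6])cc1>>Cc1ccc(C(C)(C)[S:2][SiH3:6])cc1`? Si6-H2 has to form, and S2-H2 has to break.

As drawn, from left to right, this step is a shift of a hydrogen from sulfur to silicon in the Lewis adduct of a silylene with a single thiol molecule, the second half of the insertion into the S-H bond, computed in the gas phase.

What does the reactant carry at S2? This atom has a formal positive charge: S2 is bound to H2, to Si6 and to a carbon that bears two methyl groups and a benzene ring. That ring has a methyl group of its own in the para position.

What does the reactant carry at Si6? This atom has a formal negative charge, and it is bound to S2 and to two hydrogens. The two formal charges lie on neighbouring atoms, and the molecule as a whole is neutral.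

What is new in the product? The new bond is Si6-H2, and Si6 now bears three hydrogens besides S2, a silyl group on sulfur. S2 now has two bonds, one to Si6 and one to carbon, and both atoms are formally neutral.

On geometries from B3LYP-D3(BJ)/def2-SVP throughout: electronic energies in the gas phase, with barriers from the reactant at its lowest located minimum.

At M06-2X/def2-TZVP this step's barrier is 20.1 kcal/mol, at ωB97M-V/def2-TZVP 21.0 kcal/mol: a move by +0.9 kcal/mol. In its class the 141 steps computed alike have a median move of +1.0 kcal/mol; the middle eight tenths reach from +0.7 kcal/mol to +1.3 kcal/mol: this step lies inside that span. The ωB97M-V/def2-TZVP barrier of a next step computed alike is estimated from its M06-2X/def2-TZVP barrier by adding the class's median, and 0.3 kcal/mol is the allowance: of the steps counted, eight of ten or more bear that out. Before anything is added, this step's two barriers stand 0.9 kcal/mol apart; adding the median gives 21.1 kcal/mol and leaves 0.1 kcal/mol: within the allowance. None of the 141 steps counted is this step.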